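How high is the barrier of the step `CC(=O)c1ccc([C:4]([C:3](C)=[CH2:1])=[N+:5]=[N-:8])cc1>>CC(=O)c1ccc([C:4]2=[C:3](C)[CH2:1][N:8]=[N:5]2)cc1`, and how does the quoted number depend on the kind of energy and the level?

In the reactant, C4 carries the diazo group, an aryl ring with a para acetyl group, and the vinyl carbon C3; C3 bears a methyl group and the methylene end C1. C1-N8 forms, C3-C4 rises to a double bond and C1-C3 and C4-N5 drop to single bonds. The product has a five-membered ring holding two nitrogen atoms. The step drawn here, read from left to right, is a 1,5-electrocyclisation of a vinyldiazo compound to a 3H-pyrazole.

The forecaster reasoned that the methyl group on C3 would push against the aryl ring on C4 before N8 could reach C1. It expected the para acetyl group to stabilise the open diazo form and so to raise the barrier. The forecaster thought that the open methylene end at C1 should ease the closure. The forecaster judged that these effects together would set the height of the barrier. For the energy of the whole step, it reasoned that a charge-separated diazo group would give way to an ordinary azo linkage inside a ring. The forecaster expected a new sigma bond to form at the expense of a pi bond. It thought that the five-membered ring would cost little. The forecaster concluded that the step should run downhill.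

Barriers are counted from the reactant at its lowest located minimum; unless something else is named they are given in electronic energy, in the gas phase, at ωB97M-V/def2-TZVP//B3LYP-D3(BJ)/def2-SVP. The calculation gives a 25.0 kcal/mol barrier in electronic energy above the reactant at its lowest located minimum at ωB97M-V/def2-TZVP//B3LYP-D3(BJ)/def2-SVP in the gas phase. The blind forecast of 19.0 kcal/mol for the barrier in electronic energy above the reactant at its lowest located minimum at ωB97M-V/def2-TZVP//B3LYP-D3(BJ)/def2-SVP in the gas phase came out 6.0 kcal/mol too low.

Now the kind of energy. Adding zero-point energy leaves a 24.2 kcal/mol barrier in electronic energy with zero-point energy above the reactant at its lowest located minimum at ωB97M-V/def2-TZVP//B3LYP-D3(BJ)/def2-SVP in the gas phase. Enthalpy brings a 23.6 kcal/mol barrier in enthalpy above the reactant at its lowest located minimum at ωB97M-V/def2-TZVP//B3LYP-D3(BJ)/def2-SVP in the gas phase. The harmonic treatment of free energy yields a 25.2 kcal/mol barrier in free energy (harmonic, 1 atm) above the reactant at its lowest located minimum at ωB97M-V/def2-TZVP//B3LYP-D3(BJ)/def2-SVP in the gas phase. The low-mode treatment gives a 24.9 kcal/mol barrier in free energy (low modes after Grimme, 1 atm) above the reactant at its lowest located minimum at ωB97M-V/def2-TZVP//B3LYP-D3(BJ)/def2-SVP in the gas phase.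

The standard state of a free energy for a dissolved species is the reference concentration at which that species is taken to stand, and it replaces the reference pressure of a gas. On that footing the harmonic treatment has a 25.2 kcal/mol barrier in free energy (harmonic, 1 M) above the reactant at its lowest located minimum at ωB97M-V/def2-TZVP//B3LYP-D3(BJ)/def2-SVP in the gas phase. The low-mode treatment there has a 24.9 kcal/mol barrier in free energy (low modes after Grimme, 1 M) above the reactant at its lowest located minimum at ωB97M-V/def2-TZVP//B3LYP-D3(BJ)/def2-SVP in the gas phase.

Next comes the level of theory, on unchanged geometries. The barrier in electronic energy above the reactant at its lowest located minimum in the gas phase, always with the saddle point and the minima on both sides as optimised at B3LYP-D3(BJ)/def2-SVP, comes to 23.8 kcal/mol at B3LYP-D3(BJ)/def2-SVP, 23.7 kcal/mol at PBE0-D3(BJ)/def2-TZVP, 25.9 kcal/mol at ωB97X-D/def2-SVP, 26.2 kcal/mol at ωB97X-D/def2-TZVP and 25.0 kcal/mol at ωB97M-V/def2-TZVP. Each level can also be placed against the one that supplied the geometries. Set against B3LYP-D3(BJ)/def2-SVP, PBE0-D3(BJ)/def2-TZVP//B3LYP-D3(BJ)/def2-SVP moves the barrier, counted from the reactant at its lowest located minimum, by 0.1 kcal/mol, which counts as about the same, both in electronic energy in the gas phase. Likewise, set against B3LYP-D3(BJ)/def2-SVP, ωB97X-D/def2-SVP//B3LYP-D3(BJ)/def2-SVP raises the barrier, counted from the reactant at its lowest located minimum, by 2.1 kcal/mol, both in electronic energy in the gas phase. In the same way, set against B3LYP-D3(BJ)/def2-SVP, ωB97X-D/def2-TZVP//B3LYP-D3(BJ)/def2-SVP raises the barrier, counted from the reactant at its lowest located minimum, by 2.4 kcal/mol, both in electronic energy in the gas phase.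

The step leads to the ring. The path ends with a reaction energy in electronic energy between the minima at the two ends of the path at ωB97M-V/def2-TZVP//B3LYP-D3(BJ)/def2-SVP in the gas phase that comes to -17.2 kcal/mol. The same path shows a reaction energy in electronic energy between the minima at the two ends of the path at B3LYP-D3(BJ)/def2-SVP in the gas phase that comes to -11.5 kcal/mol. The two sides have a reaction energy in electronic energy between the separate, relaxed molecules of the two sides at ωB97M-V/def2-TZVP//B3LYP-D3(BJ)/def2-SVP in the gas phase that comes to -16.3 kcal/mol. The blind forecast of -28.0 kcal/mol for the reaction energy in electronic energy between the separate, relaxed molecules of the two sides at ωB97M-V/def2-TZVP//B3LYP-D3(BJ)/def2-SVP in the gas phase came out 11.7 kcal/mol too low.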